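Start with the groups on and next to the reacting atoms in `C1CC1[C:9]#[N+:8][O-:6].N#C/[CH:2]=[CH:4]/Cl>>N#C[C@H:2]1[O:6][N:8]=[C:9](C2CC2)[C@@H:4]1Cl`. As drawn, from left to right, this step is a 1,3-dipolar cycloaddition of a nitrile oxide to an alkene.

In the nitrile oxide `[O-:6][N+:8]#[C:9]C1CC1`, C9 carries a cyclopropyl ring and is triple-bonded to N8. N8 bears the plus charge, and O6, the end atom, bears the minus charge. The alkene `N#C/[CH:2]=[CH:4]/Cl` has a different substituent at each end. C2 carries a cyano group and one hydrogen, and C4 carries a chlorine and one hydrogen. As drawn, the cyano group and the chlorine stand trans across the C4-C2 double bond.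

Two bonds form, and each links one end of the nitrile oxide to one end of the alkene. C9-C4 forms, joining the carbon with the cyclopropyl ring to the carbon with the chlorine. O6-C2 forms, joining the oxygen to the carbon with the cyano group. C4-C2 drops to a single bond. C9-N8, a triple bond as drawn in the nitrile oxide, is a double bond in the product.

What is new in `N#C[C@H:2]1[O:6][N:8]=[C:9](C2CC2)[C@@H:4]1Cl` is a five-membered ring of one oxygen, one nitrogen and three carbons, and it carries no formal charges. C2 now bears the ring oxygen, the cyano group and a hydrogen. C4 bears the chlorine and a hydrogen, and both are drawn as stereocentres. The cyano group and the cyclopropyl ring are drawn intact on the new ring.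

The geometries come from B3LYP-D3(BJ)/def2-SVP; the barriers, electronic energies in the gas phase, count from the separated molecules. From B3LYP/def2-SVP to B3LYP-D3(BJ)/def2-SVP this step's barrier goes from 15.6 kcal/mol to 8.2 kcal/mol: by -7.4 kcal/mol. Of its class 1,453 steps are computed alike: for them that move has a median of -7.7 kcal/mol, and eight of ten lie between -9.1 kcal/mol and -6.3 kcal/mol: this step lies inside that span. In eight of ten or more of these steps the class's median, added to the barrier at B3LYP/def2-SVP, gave the barrier at B3LYP-D3(BJ)/def2-SVP to within 1.4 kcal/mol: on a next step of the class computed alike allow for that much. Tried on this step: 7.9 kcal/mol expected, 8.2 kcal/mol found at B3LYP-D3(BJ)/def2-SVP: off by 0.3 kcal/mol, inside the allowance.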